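What the forecaster could see was a drawing and a list of the bonds that change; what it could not see was any number from the calculation. The drawing is this step: `CC(C)(C)O[C:6]1=[C:7](C)[CH2:3][N:1]=[N:9][CH2:8]1>>CC(C)(C)O[C:6]([C:7](C)=[CH2:3])=[CH2:8].[N:9]#[N:1]`. The reactant `C[C:7]1=[C:6](OC(C)(C)C)[CH2:8][N:9]=[N:1][CH2:3]1` is a six-membered ring. Going round it, C6 is joined to C7, C7 to C3, C3 to N1, N1 to N9, N9 to C8, and C8 back to C6. The ring holds two double bonds, C6-C7 and N1-N9. A tert-butoxy group sits on C6 and a methyl group on C7, while C3 and C8 are the two methylene carbons tied to nitrogen. The bonds C3-N1 and C8-N9 break and the nitrogens leave as `[N:9]#[N:1]`, with N1-N9 rising to a triple bond. What stays behind is the diene `[CH2:3]=[C:7](C)[C:6](=[CH2:8])OC(C)(C)C`: C8-C6 and C7-C3 rise to double bonds, and C6-C7 drops to a single bond.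

The step drawn here, read from left to right, is a retro-Diels-Alder loss of dinitrogen from a 3,6-dihydropyridazine to a diene.

The forecaster reasoned that losing dinitrogen would make the step strongly exergonic, and that the transition state would therefore come early on the path. It expected a barrier below that of an ordinary cycloreversion of a carbocycle. It also thought that the tert-butoxy group would lower the barrier by donating into the forming diene, and that the methyl group on C7 would add slight further stabilization. On the two breaking bonds, the side with the better-stabilized allylic character was expected to run ahead. The forecaster reasoned that stretching C3-N1 would leave an allyl fragment over C3, C7 and C6 with the alkoxy group on the terminal carbon, where its lone pair should help well. It argued that stretching C8-N9 would put the alkoxy group on the central carbon of the fragment, where it should help much less. So the forecaster expected C3-N1 to be the longer of the two at the transition state and C8-N9 to be the shorter.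

Now the calculation, beginning with the two bonds that break. The path starts from a C8-N9 distance of 1.50 Å at the reactant end of the path and a C3-N1 distance of 1.50 Å. The optimised saddle point, with a single imaginary frequency of 542i cm-1, shows a C8-N9 distance of 1.84 Å at the transition state. For that bond, the forecast of 2.05 Å for C8-N9 is 0.21 Å longer than the calculated value. The other breaking bond gives a C3-N1 distance of 1.84 Å. The forecast of 2.20 Å for C3-N1 is 0.36 Å longer than the calculated value. C8-N9 at the transition state, 1.84 Å, and C3-N1, 1.84 Å, are about the same.

How far have the bonds come at this point? The charges are IAO charges and the bond orders are of Wiberg's kind, in the IAO basis, at B3LYP-D3(BJ)/def2-SVP. The nitrogen side of the ring has C8-N9 with a bond order of 0.58 at the transition state, C3-N1 with a bond order of 0.58 and N1-N9 with a bond order of 2.36. The carbon side has C8-C6 with a bond order of 1.26, C7-C3 with a bond order of 1.28 and C6-C7 with a bond order of 1.47. For the charges on the methylene carbons, the path opens with C8 with a charge of -0.21 e at the reactant end of the path and C3 with a charge of -0.19 e. The saddle point has C8 with a charge of -0.24 e at the transition state and C3 with a charge of -0.22 e. The nitrogens open with N1 with a charge of -0.10 e at the reactant end of the path and N9 with a charge of -0.10 e. At the saddle point they carry N1 with a charge of -0.07 e at the transition state and N9 with a charge of -0.07 e. Along the path C3-N1 and C8-N9 change together, and the path has a single stage. At the transition state, C3-N1 and C8-N9 are about equally far along. The two breaking bonds have made 39% of their change in bond order on average at the transition state. The blind forecast that the transition state would be early holds: the saddle point is early.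

That leaves the energies. The level is ωB97M-V/def2-TZVP//B3LYP-D3(BJ)/def2-SVP in the gas phase and the energies are given in free energy (low modes after Grimme, 1 M), unless something else is named; a barrier is counted from the reactant at its lowest located minimum. Between the two sides of the drawing stands a reaction energy of -48.4 kcal/mol in free energy (low modes after Grimme, 1 M) between the separate, relaxed molecules of the two sides at ωB97M-V/def2-TZVP//B3LYP-D3(BJ)/def2-SVP in the gas phase. For the climb to the saddle point, the barrier in free energy (low modes after Grimme, 1 M) above the reactant at its lowest located minimum in the gas phase, always with the saddle point and the minima on both sides as optimised at B3LYP-D3(BJ)/def2-SVP, comes to 9.3 kcal/mol at B3LYP-D3(BJ)/def2-SVP, 7.6 kcal/mol at B3LYP-D3(BJ)/def2-TZVP, 13.4 kcal/mol at PBE0-D3(BJ)/def2-SVP, 13.1 kcal/mol at ωB97X-D/def2-TZVP and 12.1 kcal/mol at ωB97M-V/def2-TZVP. The blind forecast of 27.0 kcal/mol for the barrier in free energy (low modes after Grimme, 1 M) above the reactant at its lowest located minimum at ωB97M-V/def2-TZVP//B3LYP-D3(BJ)/def2-SVP in the gas phase lies 14.9 kcal/mol over the calculated value.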